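`[CH:9]#[N+:5][NH-:1].C[C:7](C1CCC1)=[CH2:8]`

Begin with the partners as drawn. In one, C9 carries a single hydrogen and a triple bond to N5; N5 bears the formal positive charge, and its neighbour N1 carries one hydrogen and the formal negative charge. In the other, C7 carries a methyl group and a cyclobutyl ring, and a double bond links it to C8, a methylene end. The reaction reads `[CH:9]#[N+:5][NH-:1].C[C:7](C1CCC1)=[CH2:8]>>C[C@:7]1(C2CCC2)[NH:1][N:5]=[CH:9][CH2:8]1`.

As drawn, from left to right, this step is a 1,3-dipolar cycloaddition of a nitrile imine to an alkene.

Two bonds form: C9-C8 and N1-C7. C8-C7 drops to a single bond. C9-N5 is drawn triple on the left and double on the right. The product holds a ring of five atoms, with the methyl group and the cyclobutyl ring both on C7, the ring carbon bonded to N1.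

How high is the saddle point on the way to this ring? And what does "the barrier" mean, when one saddle point can be quoted as several numbers? From where is it counted, at which level, and in which medium?

One convention has to come before any number: unless something else is named, barriers are counted from the separated molecules and given in electronic energy, in the gas phase, at ωB97M-V/def2-TZVP//B3LYP-D3(BJ)/def2-SVP. The calculation gives this step a barrier of 9.0 kcal/mol at ωB97M-V/def2-TZVP//B3LYP-D3(BJ)/def2-SVP in the gas phase, in electronic energy, above the separated molecules.

Is the pair of separated molecules the one possible starting point? The minimum at the reactant end of the path is the complex of the two partners. From there the same saddle point stands at a barrier of 13.0 kcal/mol at ωB97M-V/def2-TZVP//B3LYP-D3(BJ)/def2-SVP in the gas phase, in electronic energy, above the complex of the two partners.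

How far apart do the two zeros lie at the level that supplied the geometries? Counted from the complex of the two partners the barrier in electronic energy at B3LYP-D3(BJ)/def2-SVP in the gas phase is 5.3 kcal/mol higher than counted from the separated molecules. One caution: in a basis of this size each partner borrows the other's basis functions once the two are close, which lowers the complex and the transition state by a few kcal/mol against the separated molecules (basis-set superposition).

What becomes of the number when the structures stay as they are and only the energy evaluation changes? Keeping the structures of the saddle point and of the minima on both sides as B3LYP-D3(BJ)/def2-SVP gave them, the barrier in electronic energy above the separated molecules in the gas phase is 5.0 kcal/mol at B3LYP-D3(BJ)/def2-SVP, 7.0 kcal/mol at PBE0-D3(BJ)/def2-TZVP, 8.5 kcal/mol at ωB97X-D/6-311+G(d,p), 10.5 kcal/mol at ωB97X-D/def2-TZVP and 9.0 kcal/mol at ωB97M-V/def2-TZVP.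

Each of these can also be read against the level of the geometries. For the first comparison, from B3LYP-D3(BJ)/def2-SVP to PBE0-D3(BJ)/def2-TZVP//B3LYP-D3(BJ)/def2-SVP the barrier, counted from the separated molecules, rises by 2.0 kcal/mol; both barriers are in electronic energy in the gas phase. For the second, from B3LYP-D3(BJ)/def2-SVP to ωB97X-D/6-311+G(d,p)//B3LYP-D3(BJ)/def2-SVP the barrier, counted from the separated molecules, rises by 3.5 kcal/mol; both barriers are in electronic energy in the gas phase. For the third, from B3LYP-D3(BJ)/def2-SVP to ωB97X-D/def2-TZVP//B3LYP-D3(BJ)/def2-SVP the barrier, counted from the separated molecules, rises by 5.5 kcal/mol; both barriers are in electronic energy in the gas phase.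

What remains is the medium, with two solvents and two continuum models for each. For the polar nitrile solvent, going from the gas phase to a conductor-like polarizable continuum model of acetonitrile at B3LYP-D3(BJ)/def2-SVP, in electronic energy, raises the barrier, counted from the separated molecules, by 2.8 kcal/mol, and going from the gas phase to the SMD (solvation model based on density) continuum model of acetonitrile at B3LYP-D3(BJ)/def2-SVP, in electronic energy, raises the barrier, counted from the separated molecules, by 1.7 kcal/mol. For the aromatic hydrocarbon, going from the gas phase to a conductor-like polarizable continuum model of toluene at B3LYP-D3(BJ)/def2-SVP, in electronic energy, raises the barrier, counted from the separated molecules, by 1.6 kcal/mol, while going from the gas phase to the SMD (solvation model based on density) continuum model of toluene at B3LYP-D3(BJ)/def2-SVP, in electronic energy, moves the barrier, counted from the separated molecules, by 0.6 kcal/mol: the two values count as about the same.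

Where does the step lead?

The ring closes with a reaction energy of -57.5 kcal/mol at B3LYP-D3(BJ)/def2-SVP in the gas phase, in electronic energy, between the minima at the two ends of the path.

The step ends with a reaction energy of -64.0 kcal/mol at ωB97M-V/def2-TZVP//B3LYP-D3(BJ)/def2-SVP in the gas phase, in electronic energy, between the minima at the two ends of the path.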